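Let us start with what stands on the board. In `C[C@@H:5]([C:9]#N)[C:6](N)=[O:2]` the carbon C5 carries a methyl group, a hydrogen, the cyano group through C9, and the amide carbon C6. C6 in turn bears the amino group and the carbonyl oxygen O2. In `C/[CH:5]=[C:6](\N)[O:2][C:9]#N` the cyano carbon sits on oxygen, and the chain holds a carbon-carbon double bond.

We read the bonds off one by one. C5-C9 breaks. C9-O2 forms. C5-C6 rises to a double bond. C6-O2 drops to a single bond. The cyano group thus travels from carbon to oxygen across the amide carbon, and at the saddle point the reacting atoms C5, C6, O2 and C9 form a ring of four atoms.

The saddle point and the minima on both sides of it were optimised at B3LYP-D3(BJ)/def2-SVP; each of the other levels is a single point on those structures. Two things are open. How high is the barrier for this shift of the cyano group? And how far does the number differ from one level to the next?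

A word on conventions before we write any energy: what follows is electronic energy at B3LYP-D3(BJ)/def2-SVP in the gas phase wherever nothing else is named, with each barrier counted from the minimum at the reactant end of the path.

For the barrier we go through the levels in turn: keeping the structures of the saddle point and of the minima on both sides as B3LYP-D3(BJ)/def2-SVP gave them, the barrier in electronic energy above the minimum at the reactant end of the path in the gas phase is 84.3 kcal/mol at B3LYP-D3(BJ)/def2-SVP, 83.3 kcal/mol at B3LYP/def2-SVP, 86.3 kcal/mol at M06-2X/def2-TZVP and 85.9 kcal/mol at ωB97M-V/def2-TZVP.

Now the two ends of the path, in the same order of levels. Between the amide and the product with the cyano group on oxygen, the geometry's own level gives a reaction energy in electronic energy between the minima at the two ends of the path at B3LYP-D3(BJ)/def2-SVP in the gas phase that comes to 42.8 kcal/mol. Next to it we write a reaction energy in electronic energy between the minima at the two ends of the path at B3LYP/def2-SVP//B3LYP-D3(BJ)/def2-SVP in the gas phase that comes to 41.9 kcal/mol. The third entry is a reaction energy in electronic energy between the minima at the two ends of the path at M06-2X/def2-TZVP//B3LYP-D3(BJ)/def2-SVP in the gas phase that comes to 41.6 kcal/mol. The fourth is a reaction energy in electronic energy between the minima at the two ends of the path at ωB97M-V/def2-TZVP//B3LYP-D3(BJ)/def2-SVP in the gas phase that comes to 44.5 kcal/mol.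

That leaves the shifts of the barrier against the geometry's own level. For the first single point, set against B3LYP-D3(BJ)/def2-SVP, B3LYP/def2-SVP//B3LYP-D3(BJ)/def2-SVP moves the barrier, counted from the minimum at the reactant end of the path, by 1.0 kcal/mol, which counts as about the same, both in electronic energy in the gas phase. For the second, set against B3LYP-D3(BJ)/def2-SVP, M06-2X/def2-TZVP//B3LYP-D3(BJ)/def2-SVP raises the barrier, counted from the minimum at the reactant end of the path, by 2.0 kcal/mol, both in electronic energy in the gas phase. For the third, set against B3LYP-D3(BJ)/def2-SVP, ωB97M-V/def2-TZVP//B3LYP-D3(BJ)/def2-SVP raises the barrier, counted from the minimum at the reactant end of the path, by 1.6 kcal/mol, both in electronic energy in the gas phase.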